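At the reactant end of the path two separate molecules are present, each with all its bonds as drawn. The whole step reads `c1ccc([C:6]#[N+:7][CH2-:9])cc1.FC(F)(F)C[C:5]#[CH:8]>>FC(F)(F)C[C:5]1=[CH:8][CH2:9][N:7]=[C:6]1c1ccccc1`.

In `[CH2-:9][N+:7]#[C:6]c1ccccc1`, C6 carries the phenyl ring and is joined to N7 by a triple bond. N7 bears a positive formal charge, and a single bond links it to C9, a methylene end with a negative formal charge. The other partner, `[CH:8]#[C:5]CC(F)(F)F`, is a terminal alkyne: C8 bears the hydrogen, C5 bears a methylene group that carries the trifluoromethyl group, and a triple bond joins C5 and C8.

Reading across the arrow, two bonds form, C6-C5 and C9-C8. In the drawing, C5-C8 and C6-N7 are triple on the left and double on the right. The product, `FC(F)(F)C[C:5]1=[CH:8][CH2:9][N:7]=[C:6]1c1ccccc1`, holds a five-membered ring. The phenyl ring stays on C6, and the methylene group with its trifluoromethyl group stays on C5. The step drawn here, read from left to right, is a 1,3-dipolar cycloaddition of a nitrile ylide to an alkyne.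

Two conventions apply to everything that comes next. The level is B3LYP-D3(BJ)/def2-SVP in the gas phase and the energies are given in electronic energy, unless something else is named; a barrier is counted from the complex of the two partners. By bond order is meant the Wiberg bond order in the IAO basis. The atoms to look at are C6 and C5, and C9 and C8. How far apart do these pairs stand, and what bond orders do they carry, at the opening of the stretch in which the bonds change? At 3% of the stretch of the path in which the bonds change the electronic energy at B3LYP-D3(BJ)/def2-SVP in the gas phase is 7.2 kcal/mol above the complex of the two partners, with C6-C5 at 2.71 Å (bond order 0.06), C9-C8 at 2.85 Å (0.06).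

Where on the path does the transition state lie? The transition state comes at 30% of the stretch of the path in which the bonds change. Judged by how far the bond changes have come at the transition state, 19% on average (under 40% early, over 60% late), the transition state is early; the per cent of the stretch says where it lies on the way, which is another measure. The path runs in one stage.

How high does the transition state stand? The climb comes out as a 10.5 kcal/mol barrier in electronic energy above the complex of the two partners at B3LYP-D3(BJ)/def2-SVP in the gas phase. Beside it, the calculation has an 11.8 kcal/mol barrier in electronic energy above the complex of the two partners at ωB97M-V/def2-TZVP//B3LYP-D3(BJ)/def2-SVP in the gas phase.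

Attention now returns to the same four atoms, C6, C5, C9 and C8. What lengths and bond orders do C6-C5 and C9-C8 show on the product side of the transition state? At 48% of the stretch of the path in which the bonds change the electronic energy at B3LYP-D3(BJ)/def2-SVP in the gas phase is 3.9 kcal/mol above the complex of the two partners, with C6-C5 at 2.30 Å (bond order 0.43), C9-C8 at 2.16 Å (0.51). At 48% of that stretch the path is not yet at its end: the energy there lies 90.5 kcal/mol above the minimum at the product end of the path. The calculation finds a reaction energy in electronic energy between the minima at the two ends of the path at B3LYP-D3(BJ)/def2-SVP in the gas phase that comes to -86.6 kcal/mol.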